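Groups on or next to the reacting atoms, straight off the drawing: `C=CC[N+:7](=[CH2:5])[O-:2].NC(=O)[CH:1]=[CH2:4]>>C=CC[N:7]1[CH2:5][CH2:4][C@@H:1](C(N)=O)[O:2]1`. The step drawn here, read from left to right, is a 1,3-dipolar cycloaddition of a nitrone to an alkene. The nitrone has an allyl group on N7, and N7 bears the formal positive charge. O2 is its formally negative end, and C5 is a methylene end, joined to N7 by a double bond. On the alkene, C4 is the terminal methylene and C1 is the inner carbon, with one hydrogen and the carbamoyl group on it. Two bonds form: C5-C4 and O2-C1. C5-N7 drops to a single bond, and C4-C1 drops to a single bond. The product is a five-membered ring of N7, C5, C4, C1 and O2, with no formal charges. C1 is a stereocentre in it, bonded to ring oxygen O2 and carrying the carbamoyl group. At the saddle point the reacting atoms form a ring of five atoms; the arrangement is exo, with carbamoyl as the reference group, and s-cis at its carbonyl.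

As its zero a barrier has the separated molecules; nothing was optimised in a solvent model: the gas-phase geometries are kept, and the energy in such a model is computed on them as they are; the level is B3LYP-D3(BJ)/def2-SVP throughout, and the kind of energy is electronic. For this step the calculation gives a barrier of 4.7 kcal/mol in a conductor-like polarizable continuum model of acetonitrile and of 3.7 kcal/mol in the SMD (solvation model based on density) continuum model of acetonitrile, a shift of -1.0 kcal/mol with the change of model. Among the steps counted for the class, 513 in all, the median shift of the barrier is -0.6 kcal/mol; eight of ten lie between -1.0 kcal/mol and -0.1 kcal/mol; this step belongs to those counted and lies at the lower edge of that span. Where a further step of this class comes in, take 0.6 kcal/mol off its barrier in the conductor-like model of acetonitrile to estimate the one in the SMD model of acetonitrile; the margin that goes with the estimate is 0.5 kcal/mol (so far does the span reach from its median); such a margin leaves each model's own error aside; more than half of the median shift is margin here (0.5 kcal/mol of 0.6 kcal/mol): the direction carries to a further step, the size much less so. This step's barrier by the rule is 4.7 kcal/mol less 0.6 kcal/mol, which is 4.1 kcal/mol; in the SMD model of acetonitrile the calculation finds 3.7 kcal/mol, a distance of 0.4 kcal/mol, inside the margin; with nothing taken off the gap would be 1.0 kcal/mol.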